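The alkene `CO/[CH:1]=[CH:8]/C=O` carries a methoxy group on C1 and an aldehyde group on C8, and each of these two carbons also bears one hydrogen. Its partner `[CH:4]#[N+:5][CH2-:6]` has a carbon, C4, with one hydrogen, triple-bonded to N5, which bears a formal positive charge; N5 is also bonded to C6, a methylene end with a formal negative charge. The product is `CO[C@H:1]1[CH:4]=[N:5][CH2:6][C@@H:8]1C=O`. The step drawn here, read from left to right, is a 1,3-dipolar cycloaddition of a nitrile ylide to an alkene.

Two new bonds join the partners: C4-C1 forms at the carbon with the methoxy group, and C6-C8 forms at the carbon with the aldehyde group. C1-C8, drawn double in the alkene, drops to a single bond. No bond breaks as drawn. The product is a ring of five atoms, C1, C4, N5, C6 and C8, with N5 doubly bonded to C4. N5 and C6 bear no formal charge in the product. C1 and C8 are drawn with defined stereochemistry.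

A reaction energy is the difference between the separate, relaxed molecules of the two sides; the two levels differ in how the energy is computed, not in the structures: the geometries are those of B3LYP-D3(BJ)/def2-SVP; the energies are electronic, in the gas phase. From B3LYP/def2-SVP to B3LYP-D3(BJ)/def2-SVP this step's reaction energy goes from -51.3 kcal/mol to -57.4 kcal/mol; that is a shift of -6.1 kcal/mol. Among the 262 steps counted for this class, the shift has its median at -7.4 kcal/mol; -9.0 kcal/mol to -6.1 kcal/mol holds eight of ten; this step is among those counted and lies at the upper end of that span. On a further step of the class, the class's rule gives that step's reaction energy at B3LYP-D3(BJ)/def2-SVP as the one at B3LYP/def2-SVP less 7.4 kcal/mol, allowing 1.6 kcal/mol (how far that span reaches from its median); it is the shift's spread that the margin measures: how near either level comes to the true value is another matter. On this step: -51.3 kcal/mol less 7.4 kcal/mol gives -58.7 kcal/mol; the value computed at B3LYP-D3(BJ)/def2-SVP is -57.4 kcal/mol, a gap of 1.3 kcal/mol, inside the margin. On the same geometries the more reliable ωB97M-V/def2-TZVP gives this step a reaction energy of -65.3 kcal/mol.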